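`FC(F)(F)OC[C@@:4]1([Cl:3])[N:7]=[N:5]1>>FC(F)(F)OC[C:4][Cl:3].[N:7]#[N:5]`

`O=CC[C@:4]1([Cl:3])[N:7]=[N:5]1>>O=CC[C:4][Cl:3].[N:7]#[N:5]`

The two reactions drawn here belong to one class: read from left to right, each is a loss of dinitrogen from a diazirine to a carbene.

The trifluoromethoxy member and the formyl member share one reacting core: a three-membered ring of C4, N5 and N7, drawn with a double bond between N5 and N7. C4 is the ring carbon. It carries Cl3 and a methylene carbon, and that methylene carbon carries the side group. In both members C4-N7 and C4-N5 break, and no new bond is drawn as forming. N5 and N7 leave the molecule as a pair, drawn with a triple bond between them.

The one change is the group on the methylene carbon. In the trifluoromethoxy member, that carbon is bonded to the oxygen of a trifluoromethoxy group, whose own carbon carries three fluorines. In the formyl member, it is bonded to the carbon of a formyl group, which makes this molecule an aldehyde. Each group stands on the neighbour of C4, one carbon away from the reacting atom, and no bond of either group is drawn as changing. The products are dinitrogen and a chlorocarbene, in which C4 holds Cl3 and the methylene carbon with its group.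

No structure is optimised anew for the other kind of energy: geometries and harmonic frequencies are those of B3LYP-D3(BJ)/def2-SVP; no lower barrier is named where the two lie within 1.0 kcal/mol; every barrier below is computed at B3LYP-D3(BJ)/def2-SVP in the gas phase; both members' barriers are counted from the reactant at its lowest located minimum; 298.15 K and 1 atm, ideal gas, are the conditions of the free energies.

The trifluoromethoxy member's barrier stands at 31.8 kcal/mol and the formyl member's at 32.9 kcal/mol in electronic energy; the trifluoromethoxy member's is the lower by 1.1 kcal/mol.

In free energy, the trifluoromethoxy member has a barrier of 30.1 kcal/mol and the formyl member one of 30.6 kcal/mol, a gap of 0.5 kcal/mol: too close to call.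

With the change of the kind of energy the trifluoromethoxy member's barrier moves by -1.7 kcal/mol and the formyl member's by -2.3 kcal/mol; the gap, the formyl member's barrier less the trifluoromethoxy member's, goes from +1.1 kcal/mol to +0.5 kcal/mol: a move of 0.6 kcal/mol.

With 102 pairs of 78 reactions of this class counted, a barrier's move has a median size of 2.3 kcal/mol, a gap's move one of 0.5 kcal/mol, and eight of ten gaps move by no more than 1.2 kcal/mol; where the gap is called in electronic energy, in 60 pairs, the order holds in free energy in 50, turns in none and is too close to call in 10; this pair is one of those counted.

When a further pair of the class is taken up, the estimate of the gap in free energy is the gap in electronic energy, to within 1.2 kcal/mol in eight cases of ten; a barrier by itself moves by 2.3 kcal/mol in the median, at least twice as far as a gap (0.5 kcal/mol); none of these numbers says how accurate the harmonic treatment is.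

Here the gap moves by 0.6 kcal/mol and so lies within the 1.2 kcal/mol that eight of ten keep; the order of the two is called in electronic energy and too close to call in free energy.

How often such an estimate holds was counted on some computed cases of the class; for further cases it may hold less often.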